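A: Start with what is drawn. In `C[Si](C)(C)/[CH:7]=[CH:3]/[CH2:5][O:6][CH:4]=[CH2:8]` a trimethylsilyl group sits on C7, which is one end of the C3-C7 double bond. C3 carries the methylene C5, C5 is bonded to O6, and O6 bears the vinyl group made of C4 and C8.

B: And the product?

A: `C[Si](C)(C)[C@@H:7]([CH2:8][CH:4]=[O:6])[CH:3]=[CH2:5]`. C7 still carries silicon, and it is now joined to C8. C4 and O6 have become an aldehyde group, and C5 is a terminal alkene carbon.

B: Then list the changes.

A: C8-C7 forms. O6-C5 breaks. C4-O6 rises to a double bond, and so does C5-C3. C8-C4 drops to a single bond, and C3-C7 drops to a single bond too. The six reacting atoms make a ring at the transition state, and the ring studied has the boat shape.

B: What would one expect from the structures alone?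

A: The forecaster reasoned that a rearrangement through such a ring would pass a single transition state with no intermediate. It thought the carbon-oxygen bond would weaken ahead of the new carbon-carbon bond, since that cleavage should build up cation-like character on the allyl part and enolate-like character on the other part. The forecaster judged that the transition state would lie about midway. For the height, the forecaster assumed that the boat would cost extra over a chair, and it thought that silicon on C7 would give hardly any stabilisation and would add a further cost.

B: Conventions, then the walk along the path.

A: For the energies, barriers are counted from the minimum at the reactant end of the path; unless something else is named they are given in electronic energy, in the gas phase, at B3LYP-D3(BJ)/def2-SVP. For the bonds, bond orders are Wiberg bond orders in the IAO basis.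

B: Where do C8 and C7 stand at the start of the stretch, and what holds O6 to C5 there?

A: 1% into the stretch of the path in which the bonds change, the electronic energy at B3LYP-D3(BJ)/def2-SVP in the gas phase stands at 16.3 kcal/mol above the minimum at the reactant end of the path; C8-C7 is 2.76 Å long (bond order 0.03), O6-C5 is 1.48 Å long (0.87).

B: Where does the top of the path come?

A: In the calculation, the transition state comes at 42% of the stretch of the path in which the bonds change. On its position: the blind forecast that the transition state would be central holds: judged by how far the bond changes have come, the transition state is central.

B: How high is it?

A: The calculation gives a 30.4 kcal/mol barrier in electronic energy above the minimum at the reactant end of the path at B3LYP-D3(BJ)/def2-SVP in the gas phase. With the second functional on the same geometries it gives a 37.1 kcal/mol barrier in electronic energy above the minimum at the reactant end of the path at ωB97M-V/def2-TZVP//B3LYP-D3(BJ)/def2-SVP in the gas phase. On the height: the blind forecast of 34.0 kcal/mol for the barrier in electronic energy above the minimum at the reactant end of the path at B3LYP-D3(BJ)/def2-SVP in the gas phase came out 3.6 kcal/mol too high.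

B: Now look past the top, at the same two contacts in the ring.

A: 74% into the stretch of the path in which the bonds change, the electronic energy at B3LYP-D3(BJ)/def2-SVP in the gas phase stands at 20.5 kcal/mol above the minimum at the reactant end of the path; C8-C7 is 2.06 Å long (bond order 0.67), O6-C5 is 2.32 Å long (0.09).

B: Which of the two bonds is the one to watch for the sequence?

A: Both have their own marker. O6-C5 is half changed at 35% of the stretch of the path in which the bonds change. C8-C7 is half changed at 58% of that stretch. On the sequence: the blind forecast that O6-C5 would change before C8-C7 along the path holds: along the path O6-C5 changes before C8-C7.

B: And does anything interrupt the path between its two ends?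

A: On its shape: the forecast that the path would run in one stage holds: the path runs in one stage.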